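In `COC(=O)O[c:7]1nc[cH:8][n:2][n:3]1.Clc1cccc([C:4]#[CH:1])c1>>COC(=O)O[c:7]1nc[cH:8][c:4](-c2cccc(Cl)c2)[cH:1]1.[N:2]#[N:3]`, you have to make C7-C1 and C8-C4 and break C7-N3 and N2-C8. As drawn, from left to right, this step is a Diels-Alder reaction of a triazine or pyridazine with an alkyne in which dinitrogen leaves in the same kinetic step. From the saddle point the path followed at this level leads down to the aromatic ring and dinitrogen and passes the bicyclic adduct's geometry without stopping at a minimum.

Let's read the structures. Here partner A is `COC(=O)O[c:7]1nc[cH:8][n:2][n:3]1`, which bears N2, N3, C7 and C8, and partner B is `[CH:1]#[C:4]c1cccc(Cl)c1`, which bears C1 and C4. Partner A is a six-membered ring with three nitrogens. C7 carries the carbonate group through its oxygen, and N3 is its neighbour in the ring. C8 carries a hydrogen and has N2 as its neighbour, and N2 and N3 are bonded to each other. Now partner B: C1 carries a hydrogen, and C4 carries the chlorophenyl ring. The drawing joins C7 to C1 and C8 to C4, so the carbon with the carbonate group meets the hydrogen-bearing end of the alkyne. Breaking C7-N3 and N2-C8 sets N2 and N3 free as dinitrogen. The heterocycle of the product is again a six-membered ring, now with one nitrogen.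

You need one definition for what comes next: by bond order is meant the Wiberg bond order in the IAO basis, by charge the IAO charge, at B3LYP-D3(BJ)/def2-SVP. So what do you ask? Do the two new bonds grow at the same pace? How far have the two ring bonds moved by the saddle point? And where does that point lie between the two ends?

Take the geometry. The optimised structure has lengths of 2.06 Å for C7-C1 and 2.26 Å for C8-C4 and 1.39 Å for C7-N3 and 1.37 Å for N2-C8 at the transition state. Partner A as it enters has a C7-N3 distance of 1.33 Å at the reactant end of the path and an N2-C8 distance of 1.33 Å.

How far has each bond come? C7-C1 has covered 28% of the way to its product bond order at the transition state, and C8-C4 has covered 21% of the way to its product bond order. On the breaking side, C7-N3 has covered 18% of the way to its product bond order, and N2-C8 has covered 14% of the way to its product bond order. What about the two bonds that stay, N3-N2 and C1-C4? The calculation finds N3-N2 with a bond order of 1.62 and C1-C4 with a bond order of 2.40.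

And the position of the saddle point? The four forming and breaking bonds have made 20% of their change in bond order on average, and this is an early transition state. What about the sequence along the path? Along the path C7-N3 lags behind C7-C1, and along the path N2-C8 lags behind C8-C4. The path runs in two stages through a single transition state, with no minimum between them.

Now for the energies. Energies are given in electronic energy at B3LYP-D3(BJ)/def2-TZVP//B3LYP-D3(BJ)/def2-SVP in the gas phase and a barrier is counted from the separated molecules, unless something else is named. What does it cost to bend each partner into shape? The electronic distortion energy of partner B at B3LYP-D3(BJ)/def2-SVP in the gas phase, 12.5 kcal/mol, is smaller than that of partner A, 24.6 kcal/mol. Set against that cost is an electronic interaction energy of -17.6 kcal/mol between the two distorted partners at the transition state at B3LYP-D3(BJ)/def2-SVP in the gas phase.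

How high is the climb, then? The calculation arrives at a 23.0 kcal/mol barrier at B3LYP-D3(BJ)/def2-TZVP//B3LYP-D3(BJ)/def2-SVP in the gas phase, in electronic energy, above the separated molecules. And where does the step end? It ends at a reaction energy of -99.1 kcal/mol at B3LYP-D3(BJ)/def2-TZVP//B3LYP-D3(BJ)/def2-SVP in the gas phase, in electronic energy, between the separate, relaxed molecules of the two sides.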